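Groups on and next to the reacting atoms, straight from the drawing: `CS[C:4](=[S:5])[O:8][CH2:6][CH2:9]C(N)=O>>CS[C:4]([SH:5])=[O:8].NC(=O)[CH:9]=[CH2:6]`. As drawn, from left to right, this step is a Chugaev elimination. The reactant `CS[C:4](=[S:5])[O:8][CH2:6][CH2:9]C(N)=O` is one open chain with no formal charges. C4 is a thiocarbonyl carbon: it holds a methylthio group, a double bond to S5 and a single bond to O8. O8 links C4 to the methylene carbon C6. C6 bears two hydrogens and is bonded to C9, a second methylene carbon. C9 carries H9, one further hydrogen and the carbonyl carbon of a primary amide group, so the amide stands directly on a reacting carbon. S5 bears no hydrogen in the reactant. Counting along the chain from S5, the atoms run C4, O8, C6, C9, then H9.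

Two bonds break, H9-C9 and C6-O8, and one forms, H9-S5. That hands the hydrogen from carbon to sulfur. At the saddle point the reacting atoms form a ring of six atoms: H9, S5, C4, O8, C6 and C9. C6-O8 is the one link between the sulfur-bearing part and the amide-bearing part, so its break gives two molecules. The products are `CS[C:4](=[O:8])[SH:5]` and the acrylamide `[CH2:6]=[CH:9]C(N)=O`. On the sulfur side, O8-C4 rises to a double bond and C4-S5 drops to a single bond, with S5 now a thiol sulfur bearing the former H9 and C4 keeping its methylthio group. On the amide side, C9-C6 rises to a double bond: C9 bears the amide group and one hydrogen, and C6 is a terminal methylene.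

Barriers from the reactant at its lowest located minimum, in electronic energy, in the gas phase, on geometries optimised at B3LYP-D3(BJ)/def2-SVP. Between B3LYP-D3(BJ)/def2-SVP and B3LYP-D3(BJ)/def2-TZVP this step's barrier moves by -1.1 kcal/mol: from 36.1 kcal/mol to 35.0 kcal/mol. In its class, 105 steps computed alike, the same change comes to -1.6 kcal/mol in the median and to between -2.3 kcal/mol and -1.0 kcal/mol in eight of ten: this step lies inside that span. A next step of this class computed alike: its barrier at B3LYP-D3(BJ)/def2-SVP plus the class's median, give or take 0.7 kcal/mol, is what to expect at B3LYP-D3(BJ)/def2-TZVP: it held in eight of ten or more of these steps. This step's own sum, 34.5 kcal/mol, misses its barrier at B3LYP-D3(BJ)/def2-TZVP by 0.5 kcal/mol: within the allowance; without the median added the miss is 1.1 kcal/mol; this step is itself among the 105 steps counted.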